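Before anything else, what is actually drawn? The reaction is `C1COC([c:2]2[cH:8][cH:11][c:7]([O:1][CH2:4][CH:5]=[CH2:6])[cH:9][cH:12]2)O1>>C1COC([C:2]2=[CH:8][C@@H:11]([CH2:6][CH:5]=[CH2:4])[C:7](=[O:1])[CH:9]=[CH:12]2)O1`. The ether oxygen O1 sits on the ring carbon C7 and carries an allyl chain through C4. The neighbouring ring carbon C11 bears only a hydrogen, and the dioxolane acetal stands on C2, para to C7. What must change? C11-C6 forms and O1-C4 breaks. C7-O1 rises to a double bond, C4-C5 rises to a double bond, and C5-C6 drops to a single bond. The benzene ring ends as a dienone with a carbonyl at C7 and a tetrahedral carbon at C11.

The step drawn here, read from left to right, is a Claisen-type [3,3]-sigmatropic rearrangement of an allyl vinyl or allyl aryl ether, sulfide or amine. The computed transition state is a chair.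

What would one expect from these structures, before any energy is known? The forecaster reasoned that the new carbonyl would supply the driving force. It reasoned that losing the aromatic ring would cost more, so the step should end uphill. The forecaster judged the acetal on C2 a spectator. It pictured a concerted shift with the ring partly disrupted. It expected the unactivated allyl group and the acetal to leave the barrier unmoved.

How high is the climb, then, and by what reckoning? What follows is electronic energy at ωB97M-V/def2-TZVP on geometries from B3LYP-D3(BJ)/def2-SVP in the gas phase, with each barrier counted from the reactant at its lowest located minimum, wherever nothing else is named. The calculation gives the step a 40.7 kcal/mol barrier above the reactant at its lowest located minimum, in electronic energy at ωB97M-V/def2-TZVP//B3LYP-D3(BJ)/def2-SVP in the gas phase. The blind forecast of 32.0 kcal/mol for the barrier in electronic energy above the reactant at its lowest located minimum at ωB97M-V/def2-TZVP//B3LYP-D3(BJ)/def2-SVP in the gas phase came out 8.7 kcal/mol too low.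

Does one level settle the matter? A sceptic asks what the others give on the same structures. On the geometries optimised at B3LYP-D3(BJ)/def2-SVP, the saddle point's and those of the minima on both sides, the barrier in electronic energy above the reactant at its lowest located minimum in the gas phase comes to 35.2 kcal/mol at B3LYP-D3(BJ)/def2-SVP, 35.9 kcal/mol at B3LYP/6-31G(d), 42.3 kcal/mol at M06-2X/def2-TZVP, 43.4 kcal/mol at ωB97X-D/def2-SVP and 40.7 kcal/mol at ωB97M-V/def2-TZVP. Each can be set against the level of the geometries. From B3LYP-D3(BJ)/def2-SVP to B3LYP/6-31G(d)//B3LYP-D3(BJ)/def2-SVP the barrier, counted from the reactant at its lowest located minimum, moves by 0.7 kcal/mol: the two values count as about the same; both barriers are in electronic energy in the gas phase. Next, from B3LYP-D3(BJ)/def2-SVP to M06-2X/def2-TZVP//B3LYP-D3(BJ)/def2-SVP the barrier, counted from the reactant at its lowest located minimum, rises by 7.1 kcal/mol; both barriers are in electronic energy in the gas phase. Likewise, from B3LYP-D3(BJ)/def2-SVP to ωB97X-D/def2-SVP//B3LYP-D3(BJ)/def2-SVP the barrier, counted from the reactant at its lowest located minimum, rises by 8.2 kcal/mol; both barriers are in electronic energy in the gas phase.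

What of a surrounding medium? The barrier, counted from the reactant at its lowest located minimum, falls by 2.0 kcal/mol on the way from the gas phase into a conductor-like polarizable continuum model of acetonitrile, at B3LYP-D3(BJ)/def2-SVP, in electronic energy, and the barrier, counted from the reactant at its lowest located minimum, falls by 1.6 kcal/mol on the way from the gas phase into the SMD (solvation model based on density) continuum model of acetonitrile, at B3LYP-D3(BJ)/def2-SVP, in electronic energy. The barrier, counted from the reactant at its lowest located minimum, falls by 1.1 kcal/mol on the way from the gas phase into a conductor-like polarizable continuum model of toluene, at B3LYP-D3(BJ)/def2-SVP, in electronic energy, and the barrier, counted from the reactant at its lowest located minimum, moves by 0.9 kcal/mol on the way from the gas phase into the SMD (solvation model based on density) continuum model of toluene, at B3LYP-D3(BJ)/def2-SVP, in electronic energy: the two values count as about the same.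

One question remains: where does the step lead? The path ends with a reaction energy of 10.3 kcal/mol between the minima at the two ends of the path, in electronic energy at ωB97M-V/def2-TZVP//B3LYP-D3(BJ)/def2-SVP in the gas phase. The same path shows a reaction energy of 12.0 kcal/mol between the minima at the two ends of the path, in electronic energy at B3LYP-D3(BJ)/def2-SVP in the gas phase. The calculation also holds a reaction energy of 7.6 kcal/mol between the reactant and the product, each at its lowest located minimum, in electronic energy at ωB97M-V/def2-TZVP//B3LYP-D3(BJ)/def2-SVP in the gas phase. The blind forecast of 6.0 kcal/mol for the reaction energy in electronic energy between the reactant and the product, each at its lowest located minimum at ωB97M-V/def2-TZVP//B3LYP-D3(BJ)/def2-SVP in the gas phase came out 1.6 kcal/mol too low, which counts as a hit.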